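`C[NH:3][C:6](=[O:7])[CH2:4][C:9]#N`

Student: If I put an amino group on the carbon between the amide and the nitrile, what happens to the barrier of the fragmentation?

What does one group on C4 do to a step in which C4 itself gives up a bond? Let us begin with the structures. The hydrogen member is `CNC(=O)CC#N`, and its labelled reaction is `C[NH:3][C:6](=[O:7])[CH2:4][C:9]#N>>[O:7]=[C:6]=[CH2:4].C[NH:3][C:9]#N`. The amide nitrogen N3 is bonded to the carbonyl carbon C6, C6 is bonded to C4, and C4 carries the cyano carbon C9. In the step N3-C9 forms, C4-C9 breaks and N3-C6 breaks. The cyano group passes from carbon to nitrogen, and the molecule comes apart into `[CH2:4]=[C:6]=[O:7]` and `C[NH:3][C:9]#N`. Four of the five labelled atoms, N3, C6, C4 and C9, form a ring at the transition state, while O7 stands outside it on C6.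

The amino member is `C[NH:3][C:6](=[O:7])[CH:4](N)[C:9]#N`. Here one hydrogen on C4 is replaced by an amino group, and nothing else is touched. The changed position is therefore an atom that gives up a bond in the step. The amino group ends up on the fragment `NC=C=O`, and the second fragment is the same molecule in both reactions.

Three things are open. How high is each barrier? How far has each bond come at each transition state? Where does each step end in energy?

Before any energy, the convention: energies are given in electronic energy at ωB97M-V/def2-TZVP//B3LYP-D3(BJ)/def2-SVP in the gas phase, unless something else is named, and a barrier is counted from the minimum at the reactant end of the path. In the calculation, from the hydrogen member to the amino member the barrier in electronic energy above the minimum at the reactant end of the path at ωB97M-V/def2-TZVP//B3LYP-D3(BJ)/def2-SVP in the gas phase goes down by 3.6 kcal/mol, from 89.9 kcal/mol to 86.3 kcal/mol.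

Now the transition states, one bond after the other. A word on the measure: bond orders are Wiberg bond orders in the IAO basis, at B3LYP-D3(BJ)/def2-SVP. The amino group stands on C4. The bond to ask about at once is C4-C9, the one that C4 gives up. For this bond the two saddle points stand side by side as follows: the share of its change in bond order that C4-C9 has made at the transition state of the amino member, 63%, is larger than that at the transition state of the hydrogen member, 57%.

What of N3-C9 and N3-C6, which do not touch the changed atom, and what of the evenness of the whole change? On these points, the two members are about the same in the mean share of their change in bond order that the three forming and breaking bonds have made, the share of its change in bond order that N3-C9 has made, the share of its change in bond order that N3-C6 has made and the synchronicity, all at the transition state. As for the place of the saddle point along the path, the transition state is central in both members.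

There remains the end of the step, where the amino group sits on one of the two fragments. According to the computed end points, the reaction energy in electronic energy between the minima at the two ends of the path at ωB97M-V/def2-TZVP//B3LYP-D3(BJ)/def2-SVP in the gas phase for the hydrogen member, 43.3 kcal/mol, and that for the amino member, 43.5 kcal/mol, are about the same.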